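`O=C(C(F)(F)F)[C:4]#[N+:9][S-:1].C[C:5](c1c(F)c(F)c(F)c(F)c1F)=[O:2]`

Two bonds have to be made here, C4-O2 and S1-C5, and you can find both in the reaction as drawn: `O=C(C(F)(F)F)[C:4]#[N+:9][S-:1].C[C:5](c1c(F)c(F)c(F)c(F)c1F)=[O:2]>>C[C@@:5]1(c2c(F)c(F)c(F)c(F)c2F)[S:1][N:9]=[C:4](C(=O)C(F)(F)F)[O:2]1`. As drawn, from left to right, this step is a 1,3-dipolar cycloaddition of a nitrile sulfide to a carbonyl group. What stands on the left? One molecule is the nitrile sulfide. In it, C4 is triple-bonded to N9, N9 carries a formal positive charge, and S1, at the end of the chain, carries a formal negative charge. C4 also bears a trifluoroacetyl group. The other molecule is a ketone: C5 is double-bonded to O2 and bears a methyl group and a pentafluorophenyl ring. And what stands on the right? You find one neutral molecule built round a five-membered ring. Start at C5: S1-C5 is the new bond to sulfur, S1 is joined to N9, N9 is joined to C4, C4-O2 is the new bond to oxygen, and O2 closes the ring at C5. Which bonds are gone? As drawn, none breaks outright, but two lose bond order. O2-C5 drops to a single bond. C4-N9, a triple bond on the left, is a double bond in the ring. What has become of the formal charges on N9 and S1? Both are gone in the product. What about C5? It now carries four different groups: the methyl group, the pentafluorophenyl ring, O2 and S1. The drawing gives this centre one configuration. The energies are electronic, in the gas phase; a reaction energy is the difference between the separate, relaxed molecules of the two sides; one set of geometries, optimised at B3LYP-D3(BJ)/def2-SVP, serves both levels. For this step the calculation gives a reaction energy of -30.7 kcal/mol at B3LYP-D3(BJ)/def2-SVP and of -26.9 kcal/mol at B3LYP-D3(BJ)/def2-TZVP: the reaction energy shifts by +3.8 kcal/mol. Over 67 counted steps of this class, the shift has a median of +3.0 kcal/mol, eight of ten from +2.2 kcal/mol to +3.8 kcal/mol; this step, one of those counted, lies at the upper end of that span. On a further step of the class, its reaction energy at B3LYP-D3(BJ)/def2-SVP plus 3.0 kcal/mol stands for the one at B3LYP-D3(BJ)/def2-TZVP, with a margin of 0.8 kcal/mol, that span's farthest reach from its median; it is the shift's spread that the margin measures: how near either level comes to the true value is another matter. Applied to this step, the rule turns -30.7 kcal/mol into -27.7 kcal/mol (plus 3.0 kcal/mol), against -26.9 kcal/mol at B3LYP-D3(BJ)/def2-TZVP, a gap of 0.8 kcal/mol, inside the margin; without the median shift the two values lie 3.8 kcal/mol apart. On the same geometries the more reliable ωB97M-V/def2-TZVP gives this step a reaction energy of -40.4 kcal/mol.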